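What can be read off the drawings before any energy is asked for? In `CO[B:5](OC)[CH2:6]/[CH:4]=[CH:2]/Cl` the boron B5 carries two methoxy groups and the methylene carbon C6, and a chlorine sits on the alkene carbon C2. In `C=C[CH:8]=[O:1]` the carbonyl carbon C8 bears a vinyl group next to the oxygen O1. To reach `C=C[C@@H:8]([C@H:2](Cl)[CH:4]=[CH2:6])[O:1][B:5](OC)OC`, C2-C8 forms, B5-O1 forms and C6-B5 breaks. C4-C6 rises to a double bond, while C2-C4 drops to a single bond and O1-C8 drops to a single bond. At the transition state the reacting atoms make a ring of six atoms, in the boat shape.

How high would one put the saddle point from this alone? The forecaster reasoned that the methoxy groups feed the empty orbital on boron and temper its acidity. It reasoned that the vinyl group stabilises the carbonyl and adds to the cost of opening it. The chlorine was expected to make its carbon a poorer nucleophile, and the boat was expected to carry a torsional cost from eclipsed ring bonds. For the reaction energy the forecaster argued that the very strong boron-oxygen bond should leave the products clearly below the reactants.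

A number needs its convention stated: barriers are counted from the separated molecules; unless something else is named they are given in electronic energy, in the gas phase, at ωB97M-V/def2-TZVP//B3LYP-D3(BJ)/def2-SVP. The saddle point then stands for a 15.0 kcal/mol barrier in electronic energy above the separated molecules at ωB97M-V/def2-TZVP//B3LYP-D3(BJ)/def2-SVP in the gas phase. On that height: the blind forecast of 20.0 kcal/mol for the barrier in electronic energy above the separated molecules at ωB97M-V/def2-TZVP//B3LYP-D3(BJ)/def2-SVP in the gas phase lies 5.0 kcal/mol over the calculated value. The far side of the step is reached with a reaction energy in electronic energy between the separate, relaxed molecules of the two sides at ωB97M-V/def2-TZVP//B3LYP-D3(BJ)/def2-SVP in the gas phase that comes to -41.7 kcal/mol. The blind forecast of -20.0 kcal/mol for the reaction energy in electronic energy between the separate, relaxed molecules of the two sides at ωB97M-V/def2-TZVP//B3LYP-D3(BJ)/def2-SVP in the gas phase lies 21.7 kcal/mol over the calculated value.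

What does the same saddle point cost in other kinds of energy? With vibrations at rest, going from electronic energy to electronic energy with zero-point energy at B3LYP-D3(BJ)/def2-SVP in the gas phase raises the barrier, counted from the separated molecules, by 1.3 kcal/mol. Next, going from electronic energy to enthalpy at B3LYP-D3(BJ)/def2-SVP in the gas phase moves the barrier, counted from the separated molecules, by 0.2 kcal/mol, which counts as about the same. The free energy comes after that: going from electronic energy to free energy (harmonic, 1 atm) at B3LYP-D3(BJ)/def2-SVP in the gas phase raises the barrier, counted from the separated molecules, by 16.3 kcal/mol. With the low modes treated differently, the result is a 30.7 kcal/mol barrier in free energy (low modes after Grimme, 1 atm) above the separated molecules at ωB97M-V/def2-TZVP//B3LYP-D3(BJ)/def2-SVP in the gas phase. One question remains, that of concentration. The standard state of a free energy for a dissolved species is a fixed reference concentration of one mole per litre, in place of a reference gas pressure. Quoted that way, the calculation yields a 29.4 kcal/mol barrier in free energy (harmonic, 1 M) above the separated molecules at ωB97M-V/def2-TZVP//B3LYP-D3(BJ)/def2-SVP in the gas phase.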